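A: `C1=N[CH2:2][C@@H:3]([OH:10])CO1>>C(=N/[CH3:2])/OC[CH:3]=[O:10]` is the first reaction. C2-H10 forms in it, and O10-H10 and C3-C2 break. `C=[CH:4][C:1](C)(C)[C:11](O)=[O:7]>>C=[CH:4][O:7][C:11](O)=[C:1](C)C` is the second reaction. C4-O7 forms in it, and C1-C4 breaks. Each reaction makes one new bond; the one loses two and the other loses one.

B: Walk me round the ring that carries O10.

A: The ring has six atoms. Starting at the ring oxygen there is a carbon bearing one hydrogen, then the nitrogen, joined to that carbon by a double bond, then the methylene carbon C2, then C3, then a further methylene that closes back onto the ring oxygen. One ring carbon thus has a double bond to nitrogen and a single bond to oxygen. C3 bears the hydroxyl group, whose oxygen is O10 and whose hydrogen is H10, and C3 is the one stereocentre of the molecule.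

B: C3-C2 is a ring bond, and C2 stands next to the nitrogen.

A: Yes, so the ring opens when C3-C2 breaks, and one open chain is left. H10 leaves O10 and ends on C2, which now bears three hydrogens: C2 is a methyl group on the nitrogen. O10-C3 rises to a double bond, and C3 becomes the carbon of an aldehyde group. Read from one end, the product runs: the methyl group, the nitrogen, the carbon with its double bond to that nitrogen, the former ring oxygen, the methylene, the aldehyde group. The carbon-nitrogen double bond is there on both sides of the drawing. What is new at the end is the methyl group and the aldehyde group; what has gone is the ring, the hydroxyl group and the stereocentre.

B: The methylene next to the ring oxygen takes no part.

A: It keeps both its hydrogens, and it ends between that oxygen and the aldehyde group.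

B: Then H10 passes from O10 to C2, inside one molecule. Name the atoms that take part.

A: C2, C3, O10 and H10. These reacting atoms form a ring of four atoms at the transition state.

B: Now the carboxylic acid group on C1.

A: The second reactant is an open chain with no ring in it. C11 is the carbon of the carboxylic acid group, with a hydroxyl group and a double bond to O7. C1 is next to it and carries four carbons: C11, two methyl groups and C4. C4 is the inner carbon of a vinyl group; it bears one hydrogen and a double bond to a terminal methylene.

B: C4 is the atom that changes partner, from C1 to O7.

A: Right, and it takes the whole vinyl group with it. C1-C4 breaks and C4-O7 forms. Two further bonds change their order. C1-C11 rises to a double bond. C11-O7 drops to a single bond. The product has C11 bound to three atoms: the oxygen of the old hydroxyl group, O7 and C1. O7 links C11 to the vinyl group, and C1 still holds its two methyl groups. The carboxylic acid group has gone; in its place stand a carbon-carbon double bond with two oxygens on one end and two methyl groups on the other, and an oxygen bridge at O7.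

B: The terminal methylene on C4 takes no part either.

A: It stays a methylene with its double bond to C4, on both sides of the drawing.

B: C1, C4, O7 and C11 look like the reacting set there.

A: They are, and they too form a ring of four atoms at the transition state.

B: Put the two drawings next to each other, starting with what they share.

A: Each reaction breaks one carbon-carbon bond. Each reacting ring of four atoms holds one oxygen. Both products are open chains, and each holds an oxygen bound to two carbons. The rest of the reacting ring differs: two carbons and a hydrogen in the first reaction, three carbons in the second. The atom that changes partner is a hydrogen in the one and a vinyl carbon in the other. A ring opens in the first reaction; the second has no ring to open. The first reactant has a nitrogen and the second has none. A carbon-oxygen double bond appears in the first reaction, and one disappears in the second. The hydroxyl group is lost in the first reaction and stays in the second. For a ring that opens beside a vinyl group that migrates, one or more of the bonds that form or break in the first reaction end at a hydrogen atom, in the second reaction none does; both start from one molecule and end as one; the two are paired because their electronic barriers lie within 5.0 kcal/mol, their heavy atoms within three, they share no molecule and are not of one class.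

B: O10 keeps its link to C3 on both sides of the drawing.

A: The level is ωB97M-V/def2-TZVP on geometries from B3LYP-D3(BJ)/def2-SVP in the gas phase throughout; each barrier is counted from the minimum at the reactant end of the path. A frequency calculation at B3LYP-D3(BJ)/def2-SVP gives the zero-point and thermal terms; the temperature is 298.15 K. The first reaction's barrier in kcal/mol: electronic energy 92.5; with zero-point energy 87.5; enthalpy 87.5; free energy (harmonic, 1 atm) 87.4; free energy (low modes after Grimme, 1 M) 87.4. The barrier of the second reaction, kind by kind, in kcal/mol: 95.4 (electronic energy), 92.1 (with zero-point energy), 92.2 (enthalpy), 92.3 (free energy, harmonic, 1 atm), 92.0 (free energy, low modes after Grimme, 1 M).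

B: C11 keeps its hydroxyl group from one side of the drawing to the other.

A: A move of the standard state from 1 atm to 1 M changes neither free-energy barrier: one species goes in and one saddle point comes out in each reaction. What is left of the last step once the standard state is set aside, about +0.1 in the first reaction and about -0.3 kcal/mol in the second, is the low modes' treatment after Grimme. The second reaction's barrier is the higher in both: by 2.9 kcal/mol in electronic energy and by 4.6 kcal/mol in free energy (low modes after Grimme, 1 M), a gap wider by 1.7 kcal/mol. Zero-point energy changes the first reaction's barrier less the second's by -1.7, the step to enthalpy by -0.1, the step to free energy by -0.2 and the last step by +0.3 kcal/mol: -1.7 kcal/mol in all, from -2.9 kcal/mol in electronic energy to -4.6 kcal/mol in free energy (low modes after Grimme, 1 M); a plus raises the first reaction's barrier against the second's. The largest of the four parts is that of zero-point energy; among pairs of this kind (a hydrogen at the changing bonds in one reaction alone; both from one molecule to one) drawn as this one is, computed alike, in which one step leads at all, it is that step in 74 of every 100. With zero-point energy the first reaction's barrier changes by -5.0 and the second reaction's by -3.3 kcal/mol: the lower step, by 1.7 kcal/mol, is the first reaction's.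

B: O10-H10 sits in the hydroxyl group on C3, a ring carbon of the reactant.

A: Across both drawings, the first reaction has seven modes above 2,500 cm-1 in the reactant and six at the saddle point; the second has ten and ten; in both the first count equals the number of bonds to hydrogen atoms; the first reaction has one such mode fewer at its saddle point and one bond to hydrogen that breaks, O10-H10; the second reaction has none fewer and none that breaks. With the stretches of the bonds to hydrogen set apart from everything else, the first reaction's zero-point step has -5.5 from the modes above 2,500 cm-1 and +0.5 kcal/mol from all other modes together, the second's -0.1 and -3.2 kcal/mol: the part of the modes above 2,500 cm-1 is the lower in the first reaction, by 5.4 kcal/mol. For the ring opening beside the vinyl shift, as in 79 of 100 pairs of this kind, the reaction with a hydrogen among the atoms whose bonds form or break has the lower zero-point step; this share is counted over all pairs of the kind, and asks only which zero-point step is the lower. The modes above 2,500 cm-1 are the stretches of the bonds to hydrogen; in the first reaction the hydrogen whose bond breaks has no such stretch at the saddle point, and that stretch's zero-point energy comes off the barrier; of the 5.4 kcal/mol that the modes above 2,500 cm-1 put between the two zero-point steps, all other modes together take back 3.7 kcal/mol.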